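`CO[C@@]1(C)C[C@@H:4]2[C:2](=O)[O:7][C@H:5]1[CH:9]=[CH:1]2`

Which bonds have to be made and broken among C4, C2, C5 and O7? Read them off the reaction: `CO[C@@]1(C)C[C@@H:4]2[C:2](=O)[O:7][C@H:5]1[CH:9]=[CH:1]2>>O=[C:2]=[O:7].CO[C@@]1(C)C[CH:4]=[CH:1][CH:9]=[CH:5]1`. As drawn, from left to right, this step is a retro-Diels-Alder loss of carbon dioxide from the bicyclic adduct of a 2-pyrone and an alkene.

What is the reactant? It is a bicycle with two bridgehead carbons, C4 and C5, each bearing one hydrogen. Three bridges of two atoms join them: the ester bridge of C2 and O7, the alkene bridge of C1 and C9, and a saturated bridge of a methylene group and a carbon that bears a methoxy group and a methyl group. The methylene group stands on C4, and the carbon with the methoxy and methyl groups stands on C5. Which bonds break? C4-C2 breaks and C5-O7 breaks. No two atoms that were apart become bonded. The ester bridge leaves as carbon dioxide, and O7-C2 rises to a double bond. And the other product? It is a ring of six carbons, in which C4-C1 rises to a double bond, C9-C5 rises to a double bond, and C1-C9 drops to a single bond.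

The barriers told here are electronic energies, all at B3LYP-D3(BJ)/def2-SVP; a solvent model enters by single points alone, on the geometries optimised in the gas phase; the zero of every barrier is the reactant at its lowest located minimum. For this step a barrier of 30.8 kcal/mol in a conductor-like polarizable continuum model of acetonitrile stands beside one of 31.2 kcal/mol in the SMD (solvation model based on density) continuum model of acetonitrile: a change of +0.4 kcal/mol. In the class as counted, 400 steps, eight of ten shifts lie from +0.1 kcal/mol to +0.4 kcal/mol, around a median of +0.3 kcal/mol; this step belongs to those counted and lies at the upper edge of that span. With a further step of the class in view, the estimate of the barrier in the SMD model of acetonitrile is the value in the conductor-like model of acetonitrile plus 0.3 kcal/mol; that estimate has a margin of 0.2 kcal/mol, the span's greatest distance from the median; that margin is on the change of model alone; the margin of this class is larger than half of its median shift (0.2 kcal/mol against 0.3 kcal/mol): in eight of ten counted steps the barrier shifts the same way, by +0.1 kcal/mol at one end and +0.4 kcal/mol at the other. For the step at hand, 30.8 kcal/mol plus 0.3 kcal/mol gives 31.1 kcal/mol, and the calculation in the SMD model of acetonitrile has 31.2 kcal/mol, a distance of 0.1 kcal/mol, inside the margin; the barrier in the conductor-like model of acetonitrile, left as it is, lies 0.4 kcal/mol from the value computed in the SMD model of acetonitrile. On the same geometries the more reliable ωB97M-V/def2-TZVP puts this step's gas-phase barrier 7.3 kcal/mol higher than B3LYP-D3(BJ)/def2-SVP does.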